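The reactant `[O:2]=[CH:3][N:1]1CC[CH2:7]1` is a four-membered ring whose nitrogen N1 carries a formyl group. The formyl carbon C3 holds the oxygen O2 and the hydrogen H3. Next to N1 in the ring stands C7, a methylene carbon, and one of its hydrogens is H7. With its labels the step is written `C1C[CH2:7][N:1]1[CH:3]=[O:2]>>[H][H].C1C[CH:7]=[N:1]1.[O+:2]#[C-:3]`. Three fragments leave it: dihydrogen `[H][H]`, the cyclic imine `[CH:7]1=[N:1]CC1` and carbon monoxide `[C-:3]#[O+:2]`. As drawn, H3-H7 forms, while C3-H3 breaks, C7-H7 breaks and C3-N1 breaks. N1-C7 rises to a double bond, and C3-O2 rises to a triple bond. The reacting atoms H7, C7, N1, C3 and H3 make up a ring of five atoms at the transition state.

What would one expect from these structures alone? The forecaster reasoned that both hydrogens sit on carbon and should therefore make a poor pair for joining. It reasoned that the stabilisation of the amide would have to be given up and that two bonds to hydrogen would be paid for by a single new one. From this the forecaster expected a reaction strongly uphill in energy, with a late transition state and a very high barrier. On the sequence, the forecaster thought that the formyl bond to H3 should stretch most easily, since the carbonyl group could take up the developing electron density. It expected the bond between the two hydrogens to form next and the bond from C3 to N1 to break afterwards. The forecaster concluded that the path would have one transition state but would run in two stages, dihydrogen formation and then expulsion of carbon monoxide.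

Two conventions are needed for following the path: barriers are counted from the minimum at the reactant end of the path; unless something else is named they are given in electronic energy, in the gas phase, at B3LYP-D3(BJ)/def2-SVP. In addition, bond orders are Wiberg bond orders in the IAO basis.

The place to look on the climb is the pair of hydrogens and the carbons that hold them. In the calculation, 25% into the stretch of the path in which the bonds change, the electronic energy at B3LYP-D3(BJ)/def2-SVP in the gas phase stands at 47.2 kcal/mol above the minimum at the reactant end of the path; H3-H7 is 1.48 Å long (bond order 0.06), C3-H3 is 1.21 Å long (0.81), C7-H7 is 1.23 Å long (0.86), C3-N1 is 1.63 Å long (0.88).

The next thing to look at is where the same atoms stand by the top of the profile. The calculation finds that 50% into that stretch the energy stands at 86.4 kcal/mol; H3-H7 is 0.87 Å long (bond order 0.67), C3-H3 is 1.69 Å long (0.25), C7-H7 is 1.79 Å long (0.22), C3-N1 is 1.74 Å long (0.64).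

Where does the transition state lie? The calculation finds that the transition state comes at 48% of the stretch of the path in which the bonds change. On its character, the blind forecast that the transition state would be late holds: judged by how far the bond changes have come, the transition state is late.

How high is the top? The calculation gives an 86.5 kcal/mol barrier in electronic energy above the minimum at the reactant end of the path at B3LYP-D3(BJ)/def2-SVP in the gas phase. Beside it stands an 87.8 kcal/mol barrier in electronic energy above the minimum at the reactant end of the path at ωB97M-V/def2-TZVP//B3LYP-D3(BJ)/def2-SVP in the gas phase. On the height, the blind forecast of 74.0 kcal/mol for the barrier in electronic energy above the minimum at the reactant end of the path at B3LYP-D3(BJ)/def2-SVP in the gas phase came out 12.5 kcal/mol too low.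

Do the bonds change as a group or in turn? For the two bonds from carbon to hydrogen the calculation finds that along the path C7-H7 and C3-H3 change together. For the ring hydrogen and its new partner, along the path C7-H7 and H3-H7 change together. On the sequence that was proposed, the blind forecast that C3-H3 would change before H3-H7 along the path has the numbers leaning in its favour: the bond orders put C3-H3 ahead, though not by enough on every measure for a firm call. At the saddle point itself, at the transition state, C3-H3 is further along than C3-N1. On the shape of the path, the blind forecast that the path would run in two stages does not hold: the path runs in one stage.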